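`C[C:8]1=[C:4](c2ncco2)[CH2:7][C:9](=[O:3])[CH2:2]1>>C[C:8]([C:4](c1ncco1)=[CH2:7])=[CH2:2].[C-:9]#[O+:3]`

`C[C:8]1=[C:4](c2cccnc2)[CH2:7][C:9](=[O:3])[CH2:2]1>>C[C:8]([C:4](c1cccnc1)=[CH2:7])=[CH2:2].[C-:9]#[O+:3]`

The two reactions shown share their class: either one, taken from left to right as drawn, is a cheletropic loss of carbon monoxide from a cyclic ketone to a diene.

The single change between the two structures is the group on C4: the oxazol-2-yl member has an oxazol-2-yl group there, the 3-pyridyl member a 3-pyridyl group. On the left-hand side of each reaction stands one molecule, a five-membered ring ketone whose ring runs C9, C2, C8, C4, C7 and back to C9, with C9 as the carbonyl carbon bonded to O3 and a double bond between C8 and C4. On the right-hand side stand two molecules: an open-chain diene and carbon monoxide, which is C9 and O3 alone. Two ring bonds are gone on the right, C7-C9 and C2-C9. No new bond joins two atoms that were unconnected on the left. The right-hand side differs in the bonds already there: C7-C4 rises to a double bond, C8-C2 rises to a double bond, C4-C8 drops to a single bond, and C9-O3 rises to a triple bond. In both members the changed group stands directly on C4, one of the atoms whose bonds change, on both sides of the arrow; on the right, C4 is an inner carbon of the diene.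

Lower means further towards the negative; at 1.0 kcal/mol or less apart, two reaction energies are too close to call; the level B3LYP-D3(BJ)/def2-SVP and electronic energy are common to the four reaction energies; in the solvent model no structure is relaxed again: reactants and products stand as optimised in the gas phase; either member's reaction energy is a difference between the separate, relaxed molecules of the two sides: right-hand side less left-hand side.

The reaction energies in the gas phase are 35.8 kcal/mol (the oxazol-2-yl member) and 32.7 kcal/mol (the 3-pyridyl member): the 3-pyridyl member is lower in reaction energy by 3.1 kcal/mol.

In a conductor-like polarizable continuum model of acetonitrile, 38.3 kcal/mol is computed as the reaction energy of the oxazol-2-yl member, 35.5 kcal/mol as that of the 3-pyridyl member, so that the 3-pyridyl member lies 2.8 kcal/mol lower.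

Subtracting the oxazol-2-yl member's reaction energy from the 3-pyridyl member's gives the energy of a formal exchange: the 3-pyridyl member's reaction forwards, the oxazol-2-yl member's backwards.

The shifts from the gas phase to the conductor-like model of acetonitrile are +2.5 kcal/mol (the oxazol-2-yl member) and +2.8 kcal/mol (the 3-pyridyl member); that takes the difference from -3.1 kcal/mol to -2.8 kcal/mol: a change of 0.3 kcal/mol.

In this class, where 320 pairs of 264 reactions are counted, signs aside, the median is 2.3 kcal/mol for a reaction energy's shift and 0.4 kcal/mol for a difference's change, and 0.9 kcal/mol bounds the change in eight pairs out of ten; a lower member is named in the gas phase in 192 pairs; in the conductor-like model of acetonitrile that member stays lower in 175, gives way in none, and the call is too close in 17; that count includes this pair.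

For a pair of the class that was not counted, the difference in the conductor-like model of acetonitrile can be put equal to the one in the gas phase, a rule that is off by 0.9 kcal/mol or less eight times out of ten; of the 192 ranked pairs the ranking survives in 175; one reaction energy alone shifts by 2.3 kcal/mol in the median, at least double the 0.4 kcal/mol of a difference; the counts compare one setting with the other and give no verdict on the continuum model.

Held against that rule, this pair's difference changes by 0.3 kcal/mol, within the rule's 0.9 kcal/mol; and the 3-pyridyl member keeps the lower reaction energy from the gas phase to the conductor-like model of acetonitrile.

How often such an estimate holds was counted on some computed cases of the class; for further cases it may hold less often.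

For steps of this kind the more reliable ωB97M-V/def2-TZVP puts the gas-phase reaction energy about 5 kcal/mol lower than B3LYP-D3(BJ)/def2-SVP does.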